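What sits on the reacting atoms as drawn? One partner is the terminal alkyne `CC(C)(c1ccccc1F)[C:7]#[CH:5]`. Its end carbon, C5, carries one hydrogen. Its inner carbon, C7, is bonded to a carbon that holds two methyl groups and a phenyl ring, and that ring has a fluorine on the ring carbon next to the point of attachment. The other partner is the sulfenic acid `C[S:6][OH:8]`, in which S6 carries a methyl group and O8, and O8 carries H8.

What does the whole step look like? It is drawn as `CC(C)(c1ccccc1F)[C:7]#[CH:5].C[S:6][OH:8]>>CC(C)(c1ccccc1F)[C:7](=[CH2:5])[S@@:6](C)=[O:8]`.

As drawn, from left to right, this step is a syn addition of a sulfenic acid to an alkyne over five centres, giving the vinyl sulfoxide.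

Which bonds are new, and which are gone? Two bonds form, C5-H8 and C7-S6, and one breaks, O8-H8. H8 passes from O8 to C5. C5-C7 is drawn triple in the alkyne and double in the product. The sulfur-oxygen bond is drawn single in the acid and double in the product.

Where do the atoms of the acid end up? The product is the single molecule `CC(C)(c1ccccc1F)[C:7](=[CH2:5])[S@@:6](C)=[O:8]`. C5 is now a methylene end, with the former H8 as its second hydrogen. C7 carries S6 and the carbon with the two methyl groups and the fluorinated ring, and it bears no hydrogen. S6 is bonded to C7, to its methyl group and to O8, and the structure is drawn with one defined configuration at S6.

The comparison is of electronic energies in the gas phase; the two levels differ in how the energy is computed, not in the structures: the geometries are those of B3LYP-D3(BJ)/def2-SVP; reaction energies are differences between the separate, relaxed molecules of the two sides.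

This step's reaction energy reads -15.4 kcal/mol at B3LYP/def2-SVP and -26.6 kcal/mol at B3LYP-D3(BJ)/def2-SVP, a shift of -11.2 kcal/mol.

Among the 289 steps counted for this class, the median shift is -7.2 kcal/mol, with eight of ten between -9.7 kcal/mol and -5.6 kcal/mol; this step, one of those counted, lies under that span.

For a further step in this class, the reaction energy at B3LYP-D3(BJ)/def2-SVP is estimated as the one at B3LYP/def2-SVP less 7.2 kcal/mol, usually to within 2.5 kcal/mol, as far as that span reaches from the median; the margin is on the shift between the two levels alone, not on how accurate either level is.

Applied to this step, the rule turns -15.4 kcal/mol into -22.6 kcal/mol (less 7.2 kcal/mol); the value computed at B3LYP-D3(BJ)/def2-SVP is -26.6 kcal/mol; the two values lie 4.0 kcal/mol apart, outside the margin.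

How often such an estimate holds was counted on some computed cases of the class; for further cases it may hold less often.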